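Which bonds change in the step `N#C[C:9]1(C#N)[CH2:8][N:4]1c1ccc(-c2ccccn2)cc1>>N#C[C-:9](C#N)[N+:4](c1ccc(-c2ccccn2)cc1)=[CH2:8]`, and what barrier does the calculation give for it?

Two cyano groups sit on C9, and a phenyl ring sits on N4. That phenyl ring bears a pyridine ring at the position opposite N4, joined through the pyridine carbon next to the ring nitrogen. C8 is a methylene carbon with two hydrogens. C9, C8 and N4 make up a three-membered ring in the reactant `N#CC1(C#N)CN1c1ccc(-c2ccccn2)cc1`, and the drawing puts no formal charge on any atom of that ring. As drawn, from left to right, this step is a ring opening of an aziridine to an azomethine ylide.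

In the reactant, C9 has four neighbours: C8, N4 and the two cyano carbons. It bears no hydrogen. N4 has three neighbours: C8, C9 and the ipso carbon of the phenyl ring. Each bond of the three-membered ring is drawn single. The changes lie in the two ring bonds at C8. C9-C8 breaks. N4-C8 rises to a double bond. The remaining ring bond, between N4 and C9, stays single as drawn.

The product `[CH2:8]=[N+:4](c1ccc(-c2ccccn2)cc1)[C-:9](C#N)C#N` has lost the three-membered ring, and what is new in it is the double bond between N4 and C8, with C8 as a methylene end. N4 now bears a formal positive charge. C9, with three neighbours, bears a formal negative charge and keeps both cyano groups.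

Barriers from the reactant at its lowest located minimum, in electronic energy, in the gas phase, on geometries optimised at B3LYP-D3(BJ)/def2-SVP. From B3LYP-D3(BJ)/def2-SVP to B3LYP-D3(BJ)/def2-TZVP this step's barrier goes from 24.1 kcal/mol to 24.8 kcal/mol: by +0.7 kcal/mol. Of its class 57 steps are computed alike: for them that move has a median of +0.6 kcal/mol, and eight of ten lie between 0.0 kcal/mol and +0.6 kcal/mol: this step lies over the upper end of that span. The barrier at B3LYP-D3(BJ)/def2-SVP with the class's median added came within 0.6 kcal/mol of the barrier at B3LYP-D3(BJ)/def2-TZVP in eight of ten or more of these steps: allow for as much on a next step of the class. Held against this step: the sum, 24.7 kcal/mol, lies 0.1 kcal/mol from the barrier at B3LYP-D3(BJ)/def2-TZVP, 24.8 kcal/mol: inside the allowance. This step's barrier is better taken from ωB97M-V/def2-TZVP, which on the same geometries gives 32.3 kcal/mol.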